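`c1coc(/[CH:5]=[CH:2]/[CH:7]=[CH2:4])c1.FC(F)C[CH:8]=[O:9]`

C4-C8 and C5-O9 are the bonds to be made in `c1coc(/[CH:5]=[CH:2]/[CH:7]=[CH2:4])c1.FC(F)C[CH:8]=[O:9]>>FC(F)C[C@H:8]1[CH2:4][CH:7]=[CH:2][C@H:5](c2ccco2)[O:9]1`. No bond has to break entirely. C8-O9 drops to a single bond, C4-C7 drops to a single bond, C2-C5 drops to a single bond, and C7-C2 rises to a double bond. C8, C4, C7, C2, C5 and O9 make up a six-membered ring in the product, with the furan ring on C5 and the difluoroethyl group on C8. As drawn, from left to right, this step is a hetero-Diels-Alder reaction of a diene with a heterodienophile.

What has to be known about the structures? The saddle point and the minima on both sides were optimised at B3LYP-D3(BJ)/def2-SVP in gas phase, and every other level here is a single point on those structures. The transition state is exo, and its reacting atoms form a ring of six atoms. Two questions stay open. How high is the barrier? And how far does that number depend on the level that reports it?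

One convention comes before any energy: unless the sentence names something else, read every energy as electronic energy at B3LYP-D3(BJ)/def2-SVP in the gas phase and every barrier as measured from the separated molecules. The optimisation level itself gives a 15.4 kcal/mol barrier at B3LYP-D3(BJ)/def2-SVP in the gas phase, in electronic energy, above the separated molecules.

A sceptic changes one thing at a time. The first check removes the dispersion term and keeps the basis set. The calculation then arrives at a 23.5 kcal/mol barrier at B3LYP/def2-SVP//B3LYP-D3(BJ)/def2-SVP in the gas phase, in electronic energy, above the separated molecules. The next check keeps the dispersion term and changes the basis set. Here the barrier comes out as a 20.4 kcal/mol barrier at B3LYP-D3(BJ)/def2-TZVP//B3LYP-D3(BJ)/def2-SVP in the gas phase, in electronic energy, above the separated molecules. What do the remaining three levels say? One answer is a 23.1 kcal/mol barrier at M06-2X/def2-TZVP//B3LYP-D3(BJ)/def2-SVP in the gas phase, in electronic energy, above the separated molecules. Another is a 17.6 kcal/mol barrier at PBE0-D3(BJ)/def2-TZVP//B3LYP-D3(BJ)/def2-SVP in the gas phase, in electronic energy, above the separated molecules. The third is a 22.1 kcal/mol barrier at ωB97M-V/def2-TZVP//B3LYP-D3(BJ)/def2-SVP in the gas phase, in electronic energy, above the separated molecules.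

What about the two ends of the step? Taken in the same order, the optimisation level gives a reaction energy of -23.2 kcal/mol at B3LYP-D3(BJ)/def2-SVP in the gas phase, in electronic energy, between the separate, relaxed molecules of the two sides. Then stands a reaction energy of -15.1 kcal/mol at B3LYP/def2-SVP//B3LYP-D3(BJ)/def2-SVP in the gas phase, in electronic energy, between the separate, relaxed molecules of the two sides. Next comes a reaction energy of -15.1 kcal/mol at B3LYP-D3(BJ)/def2-TZVP//B3LYP-D3(BJ)/def2-SVP in the gas phase, in electronic energy, between the separate, relaxed molecules of the two sides. The following entry is a reaction energy of -25.0 kcal/mol at M06-2X/def2-TZVP//B3LYP-D3(BJ)/def2-SVP in the gas phase, in electronic energy, between the separate, relaxed molecules of the two sides. After it stands a reaction energy of -25.1 kcal/mol at PBE0-D3(BJ)/def2-TZVP//B3LYP-D3(BJ)/def2-SVP in the gas phase, in electronic energy, between the separate, relaxed molecules of the two sides. The series closes with a reaction energy of -26.0 kcal/mol at ωB97M-V/def2-TZVP//B3LYP-D3(BJ)/def2-SVP in the gas phase, in electronic energy, between the separate, relaxed molecules of the two sides.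

How far does each barrier stand from the one at the optimisation level? Begin with the term that the first check removed: at B3LYP-D3(BJ)/def2-SVP, in electronic energy, the D3(BJ) dispersion term lowers the barrier, counted from the separated molecules, by 8.1 kcal/mol. For the change of basis set, in electronic energy in the gas phase, the change from B3LYP-D3(BJ)/def2-SVP to B3LYP-D3(BJ)/def2-TZVP//B3LYP-D3(BJ)/def2-SVP raises the barrier, counted from the separated molecules, by 5.0 kcal/mol. The remaining three shifts need stating one by one. First, in electronic energy in the gas phase, the change from B3LYP-D3(BJ)/def2-SVP to M06-2X/def2-TZVP//B3LYP-D3(BJ)/def2-SVP raises the barrier, counted from the separated molecules, by 7.7 kcal/mol. Second, in electronic energy in the gas phase, the change from B3LYP-D3(BJ)/def2-SVP to PBE0-D3(BJ)/def2-TZVP//B3LYP-D3(BJ)/def2-SVP raises the barrier, counted from the separated molecules, by 2.2 kcal/mol. Third, in electronic energy in the gas phase, the change from B3LYP-D3(BJ)/def2-SVP to ωB97M-V/def2-TZVP//B3LYP-D3(BJ)/def2-SVP raises the barrier, counted from the separated molecules, by 6.7 kcal/mol.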